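A: On seeing `FC(F)(c1ccc(cc1)-c1c[c:2]([CH:3]CC(C)C)cc(c1)-c1ccc(cc1)C(F)(F)F)F.N#C[CH:5]=[CH2:7]>>c1(c[c:2]([C@H:3](CC(C)C)[CH2:7][CH:5]C#N)cc(-c2ccc(C(F)(F)F)cc2)c1)-c1ccc(C(F)(F)F)cc1`, the forecaster thought of the radical at C3 as delocalised into its aryl ring.

B: In kind, the step is an attack of a carbon radical on an alkene bearing an acceptor group.

Which bonds are at stake?

A: C3-C7 is the new bond, and C7-C5 falls to a single bond. In the product the radical centre is C5, which carries the cyano group.

B: What did the forecaster make of the radical's reactivity?

A: It reasoned that addition must give up much of the delocalisation, so the radical should be only modestly reactive.

B: And the two aryl groups at the meta positions, each with its trifluoromethyl group?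

A: The forecaster argued that they could not conjugate directly with the radical centre. The forecaster reasoned that they should withdraw electron density slightly. A radical made a little less nucleophilic should feel a weaker polar attraction to the alkene, and that should raise the barrier slightly.

B: How would the transition state look from the structures alone?

A: A sigma bond gained for a pi bond should make the step moderately exothermic. The cyano group should replace only part of the lost benzylic stabilisation. The forecaster concluded that the transition state should be early to central.

B: Does the attraction between the two partners enter the forecast?

A: It should. The forecaster expected the large aromatic substrate to bind the acrylonitrile through dispersion. Part of that attraction should be lost at the saddle point, and that loss should add to the barrier.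

B: Then to the calculation. What stands behind its numbers?

A: Behind energies and geometries stands OrbMol v2 (a neural network potential). Gas-phase electronic energy is meant, measured from the partners' complex.

B: How high is the barrier?

A: The computation finds an 11.0 kcal/mol barrier. The blind guess of 11.0 kcal/mol for the barrier proved right to the printed digit. One conformer and arrangement of the partners was followed, and a lower one may exist.

B: And the energy of the whole step?

A: The step comes out with a reaction energy of -14.0 kcal/mol between the path's two minima.

B: What about the bonds around the point of attack?

A: The alkene bond appears as C7-C5 at 1.33 Å at the reactant end of the path, C7-C5 at 1.37 Å in the transition structure and C7-C5 at 1.49 Å in the path's last minimum. The bond between the radical carbon and its ring appears as C3-C2 at 1.41 Å at the reactant end, C3-C2 at 1.45 Å in the transition structure and C3-C2 at 1.51 Å at the product end.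

B: And the new bond itself?

A: The optimised structures have C3-C7 measuring 1.56 Å at the product end and C3-C7 at 2.19 Å at the transition state. The forecast of 2.28 Å for C3-C7 proved 0.09 Å too long. The potential imitates ωB97M-V in def2-TZVPD.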